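The first reaction starts from `C[C:7](O)=[O:8]` and `[H]/[N:3]=[N:2]/N`. The second reaction starts from `CNC[C:4](C)=[O:5]` and `C[CH3:1]`. I read the first pair now. The molecule with C7 is acetic acid: a methyl group, a hydroxyl group and a double bond to O8, all on C7. Its partner is a chain of three nitrogens. N3 carries one hydrogen and a double bond to N2. N2 carries a single bond to an amino group. I count the bonds to hydrogen while I am here: four on the acid, three on the chain.

Now the second pair. The molecule with C4 is a ketone. C4 holds the double bond to O5, a methyl group and a methylene group. That methylene group leads on to a nitrogen with a methyl group and one hydrogen, a secondary amine. Its partner is ethane: two carbons, six bonds to hydrogen. C1 is one of those carbons and H1 one of its hydrogens. The ketone brings nine bonds to hydrogen of its own.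

Where does the first reaction go? It ends at `C[C:7]1(O)[O:8][NH:3][N:2]1N`. I follow the atoms one bond at a time. C7-N2 forms. O8-N3 forms. C7-O8 drops to a single bond. N2-N3 drops to a single bond. Two bonds form and none breaks. Each old double bond survives as a single bond. The ring reads C7, O8, N3, N2 and back to C7: four atoms. C7 now carries four different groups: the methyl group, the hydroxyl group, O8 and N2. The amino group stays on N2, and N3 keeps its hydrogen. The acid's hydroxyl group keeps its hydrogen too. So every hydrogen ends on the atom where it began. What is new at the end is a ring with a carbon-nitrogen bond and an oxygen-nitrogen bond in it.

The second reaction ends at `CNC[C:4](C)([OH:5])[CH2:1]C`. Here I follow H1 as well. C4-C1 forms. O5-H1 forms. C1-H1 breaks. C4-O5 drops to a single bond. Two bonds form and one breaks. H1 has moved from carbon to oxygen. O5 is now the oxygen of a hydroxyl group. C1 is now a methylene group, and the ethane has become an ethyl group on C4. C4 carries four different groups: the methyl group, the methylene arm to the amine, the hydroxyl group and the ethyl group. That makes the product a tertiary alcohol. The drawn product has no ring. The secondary amine stays as it was, with its hydrogen in place.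

Each reaction has four reacting atoms, and at the transition state they form a ring of four atoms. For the acid and the chain they are C7, O8, N3 and N2. For the ketone and ethane they are C4, O5, H1 and C1.

Now I lay the two side by side. I start with what is alike. Each opens a carbon-oxygen double bond. The carbon of that bond takes a new bond to the partner. The oxygen of that bond takes a new bond to the partner as well. Each of those carbons ends with four single bonds. Each drawing puts two molecules on the left and one on the right.

Then what is different. The chain offers a nitrogen-nitrogen double bond, and that link stays in the product. Ethane offers a single bond between carbon and hydrogen, and that link is lost. The acid has a hydroxyl group on the reacting carbon, and the ketone has carbon groups there. The new bond at carbon goes to nitrogen in the first reaction and to carbon in the second. The new bond at oxygen goes to nitrogen in the first reaction and to hydrogen in the second. One product is a ring and the other is an open chain. Seven heavy atoms go into the first reaction and eight into the second. The nitrogen in the ketone sits outside all the bonds that change.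

Laid side by side, one or more of the bonds that form or break in the second reaction end at a hydrogen atom, in the first reaction none does; both start from two molecules and end as one; the two are paired because their electronic barriers lie within 5.0 kcal/mol, their heavy atoms within three, they share no molecule and are not of one class.

The level is ωB97M-V/def2-TZVP on geometries from B3LYP-D3(BJ)/def2-SVP in the gas phase throughout; each barrier is counted from the separated molecules. A frequency calculation at B3LYP-D3(BJ)/def2-SVP gives the zero-point and thermal terms; the temperature is 298.15 K.

From electronic energy to free energy, the first reaction's barrier in kcal/mol reads 80.0 (electronic energy), 81.6 (zero-point energy added), 80.4 (enthalpy), 94.6 (free energy, harmonic, 1 atm), 92.6 (free energy, low modes after Grimme, 1 M).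

For the second reaction, in kcal/mol: 77.8 in electronic energy, 76.4 with zero-point energy, 75.6 as an enthalpy, 87.2 as a free energy (harmonic, 1 atm), 85.7 as a free energy (low modes after Grimme, 1 M).

Moving the standard state from 1 atm to 1 M lowers both free-energy barriers by 1.9 kcal/mol at 298.15 K (RT ln 24.46): in each reaction two molecules become one saddle point. Apart from the standard state, the last step moves the first reaction's barrier by -0.1 and the second's by +0.4 kcal/mol: the low modes' treatment after Grimme.

The first reaction's barrier is the higher in both: by 2.2 kcal/mol in electronic energy and by 6.9 kcal/mol in free energy (low modes after Grimme, 1 M), a gap wider by 4.7 kcal/mol. Step by step, the first reaction's barrier less the second's changes by +3.0 with zero-point energy, by -0.4 on the way to enthalpy, by +2.6 on the way to free energy and by -0.5 kcal/mol in the last step: together +4.7 kcal/mol, from +2.2 kcal/mol in electronic energy to +6.9 kcal/mol in free energy (low modes after Grimme, 1 M); a plus raises the first reaction's barrier against the second's. Of the four steps zero-point energy moves the gap most; that step leads in 57 of every 100 pairs of this kind (a hydrogen at the changing bonds in one reaction alone; both from two molecules to one) drawn as this one is, computed alike, in which one step leads at all. With zero-point energy the second reaction's barrier changes by -1.4 and the first reaction's by +1.6 kcal/mol: the lower step, by 3.0 kcal/mol, is the second reaction's.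

In the second reaction as drawn, C1-H1 sits on the ethane, between the carbon that ends up on C4 and the hydrogen that ends up on O5. Above 2,500 cm-1 the first reaction has seven modes in the two separate molecules and seven at the saddle point, the second fifteen and fourteen; in both the first count equals the number of bonds to hydrogen atoms; in the second reaction one bond to hydrogen breaks, C1-H1, and one such mode is missing at the saddle point; in the first reaction none breaks and none is missing.

Ethane and the ketone carry their hydrogens into the second reaction, the acid and the chain carry theirs into the first, and I set the stretches of those bonds apart from everything else: of the two zero-point steps the modes above 2,500 cm-1 give -0.1 in the first reaction and -4.0 kcal/mol in the second, 3.9 kcal/mol apart, the lower in the second reaction; all other modes together give +1.7 in the first and +2.6 kcal/mol in the second.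

H1 moves from carbon to oxygen in the second reaction, and in this pair, as in 67 of 100 of its kind, the lower zero-point step is that of the reaction with a hydrogen among the atoms whose bonds form or break; here every pair of the kind is counted, whichever step leads, and only the two zero-point steps are compared.

In the second reaction one stretch of a bond to hydrogen, a mode above 2,500 cm-1, is there in the two separate molecules and not at the saddle point: that of the bond that breaks; its zero-point energy comes off the barrier; of the 3.9 kcal/mol that the modes above 2,500 cm-1 put between the two zero-point steps, all other modes together take back 0.9 kcal/mol.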